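Each partner carries one substituent on a reacting atom. In the chain `Cl[C:9]#[N+:1][O-:7]` the chlorine sits on C9, C9 is joined to N1, and N1 is joined to O7; N1 bears the formal positive charge and O7 the formal negative one. In `CC(C)OC(=O)[CH:4]=[CH2:6]` the isopropyl ester group sits on C4, and C6 at the other end of the double bond is a bare methylene end. Which end of the chain meets which alkene carbon is the question that everything else hangs on.

That choice opens a fork. On the substituted carbon at carbon path, C9-C4 and O7-C6 form and the product is `CC(C)OC(=O)[C@@H:4]1[CH2:6][O:7][N:1]=[C:9]1Cl`, with the chlorinated carbon beside the ester-bearing carbon. On the substituted carbon at oxygen path, C9-C6 and O7-C4 form and the product is `CC(C)OC(=O)[C@@H:4]1[CH2:6][C:9](Cl)=[N:1][O:7]1`, with O7 on the ester-bearing carbon. Each product holds a five-membered ring. On either path two bonds form, C4-C6 drops to a single bond and C9-N1 drops to a double bond. At both transition states the reacting atoms form a ring of five atoms, and in both the ester carbonyl group is s-cis to the reacting C4-C6 double bond.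

What would one expect from the structures alone? The forecaster reasoned that the ester would pull electron density out of the alkene. It reasoned that the alkene's empty orbital should have its largest lobe on C6 and, mistakenly, that the dipole's filled orbital should have its largest lobe on C9; in a nitrile oxide that lobe is on the oxygen, here O7. On that mistaken premise, the forecaster judged that the strongest overlap would come from forming C9-C6. The forecaster thought that the chlorine on C9 and the ester on C4 should stay apart, and that the slim oxygen would sit better against C4. The forecaster expected that the substituted carbon at oxygen path would have the lower barrier, and it guessed a size for the gap.

What follows is electronic energy at ωB97M-V/def2-TZVP on geometries from B3LYP-D3(BJ)/def2-SVP in the gas phase wherever nothing else is named, with each barrier counted from the separated molecules. The blind forecast that the substituted carbon at oxygen path would have the lower barrier holds: the barrier in electronic energy above the separated molecules at ωB97M-V/def2-TZVP//B3LYP-D3(BJ)/def2-SVP in the gas phase on the substituted carbon at oxygen path, 6.1 kcal/mol, is lower than that on the substituted carbon at carbon path, 7.3 kcal/mol. As to the size of the separation, the blind forecast of 2.5 kcal/mol for the gap by which the substituted carbon at oxygen path would lie below the other, both barriers taken in electronic energy above the separated molecules at ωB97M-V/def2-TZVP//B3LYP-D3(BJ)/def2-SVP in the gas phase, came out 1.3 kcal/mol too large, which counts as a hit.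

Where does that leave the two paths? The substituted carbon at oxygen path is favoured over the substituted carbon at carbon path, of the paths computed. Put as a plain figure, the barrier in electronic energy above the separated molecules at ωB97M-V/def2-TZVP//B3LYP-D3(BJ)/def2-SVP in the gas phase of the substituted carbon at carbon path lies 1.2 kcal/mol above that of the substituted carbon at oxygen path.

Do the two ring products stand apart in energy? The reaction energy in electronic energy between the separate, relaxed molecules of the two sides at ωB97M-V/def2-TZVP//B3LYP-D3(BJ)/def2-SVP in the gas phase on the substituted carbon at oxygen path, -58.2 kcal/mol, and that on the substituted carbon at carbon path, -57.6 kcal/mol, are about the same.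

What do the two transition states look like? Bond orders are Wiberg bond orders in the IAO basis and charges are IAO charges, at B3LYP-D3(BJ)/def2-SVP. The transition state is early in both paths. The two paths are about the same in the mean share of their change in bond order that the two forming bonds have made, the charge on C9 and the charge on O7, all at the transition state.

How evenly do the two new bonds come along on each path? The synchronicity at the transition state of the substituted carbon at oxygen path, 0.79, is smaller than that at the transition state of the substituted carbon at carbon path, 0.98. Looking at the individual bonds, O7-C6 and C9-C4 are about equally far along at the transition state of the substituted carbon at carbon path.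

The two alkene carbons can be followed across the fork as well. The calculation places -0.21 e on C4 at the transition state of the substituted carbon at carbon path and -0.21 e on C6. The same two atoms carry -0.17 e on C4 at the transition state of the substituted carbon at oxygen path and -0.26 e on C6.

Each branch of the fork has one further barrier to give. One branch comes to a 2.1 kcal/mol barrier in electronic energy above the separated molecules at B3LYP-D3(BJ)/def2-SVP in the gas phase on the substituted carbon at carbon path. The other branch comes to a 1.1 kcal/mol barrier in electronic energy above the separated molecules at B3LYP-D3(BJ)/def2-SVP in the gas phase on the substituted carbon at oxygen path.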